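`Cc1ccc([C:2](=[O:1])[SiH3:5])cc1>>Cc1ccc([C:2][O:1][SiH3:5])cc1`

`CC(C)(C)[C:2](=[O:1])[SiH3:5]>>CC(C)(C)[C:2][O:1][SiH3:5]`

Read from left to right, both reactions drawn here are of one class: each is a 1,2-shift of silicon from carbon to oxygen in an acylsilane.

The single change between the two structures is the group on C2: the 4-methylphenyl member carries a six-membered aromatic ring there, and the tert-butyl member carries a central carbon bearing three methyl groups. In the 4-methylphenyl member, a methyl group stands on the ring carbon opposite the one bonded to C2. Each reactant is an acylsilane in which C2 is a carbonyl carbon, double-bonded to O1 and single-bonded to Si5, a silicon atom that bears three hydrogens. In both reactions the Si5-C2 bond breaks, the Si5-O1 bond forms, and C2-O1 drops to a single bond. The varied group therefore sits directly on a reacting atom, on the carbon that gives up silicon. The bond joining C2 to this group is drawn alike on both sides of each reaction. Each product is a siloxycarbene: C2 has two bonded neighbours, the varied group and O1, and O1 bridges C2 and Si5. The silicon atom keeps its three hydrogens.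

Each structure is optimised at B3LYP-D3(BJ)/def2-SVP, and the harmonic frequencies are computed on it at the same level; which barrier is the lower is said only for gaps over 1.0 kcal/mol; every barrier below is computed at B3LYP-D3(BJ)/def2-SVP in the gas phase; a barrier means, for both members, the height above the reactant at its lowest located minimum; to get the zero-point-corrected energy, the harmonic vibrations' zero-point energy is added to the electronic energy.

In electronic energy the barrier is 34.6 kcal/mol for the 4-methylphenyl member and 37.7 kcal/mol for the tert-butyl member: the 4-methylphenyl member has the lower barrier, by 3.1 kcal/mol.

The 4-methylphenyl member's barrier stands at 34.3 kcal/mol and the tert-butyl member's at 37.1 kcal/mol in the zero-point-corrected energy: the two lie 2.8 kcal/mol apart, and the 4-methylphenyl member has the lower barrier.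

The 4-methylphenyl member's barrier moves by -0.3 kcal/mol from electronic energy to the zero-point-corrected energy, the tert-butyl member's by -0.6 kcal/mol; the gap, the tert-butyl member's barrier less the 4-methylphenyl member's, goes from +3.1 kcal/mol to +2.8 kcal/mol: a move of 0.3 kcal/mol.

With 98 pairs of 80 reactions of this class counted, a barrier's move has a median size of 1.0 kcal/mol, a gap's move one of 0.1 kcal/mol, and eight of ten gaps move by no more than 0.2 kcal/mol; of the 60 pairs whose gap is called in electronic energy, the order in the zero-point-corrected energy is the same in 59, the reverse in none and too close to call in 1; the count takes in this pair too.

When a further pair of the class is taken up, carry the gap over from electronic energy to the zero-point-corrected energy unchanged and allow 0.2 kcal/mol, which covers eight cases of ten; a single barrier is another matter: its median move, 1.0 kcal/mol, is at least twice the gap's, 0.1 kcal/mol; these numbers are on the change of the kind of energy alone, not on how true the harmonic treatment is.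

With 0.3 kcal/mol, the move of this pair's gap lies beyond the allowance of 0.2 kcal/mol; and the order stands: the lower barrier is the 4-methylphenyl member's in electronic energy and in the zero-point-corrected energy.

How often such an estimate holds was counted on some computed cases of the class; for further cases it may hold less often.

Outside that comparison, on the same geometries, the more reliable ωB97M-V/def2-TZVP gives electronic barriers of 27.9 kcal/mol for the 4-methylphenyl member and 30.2 kcal/mol for the tert-butyl member.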